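`[CH:5]#[N+:2][CH2-:4].C/[CH:8]=[N:7]/c1ccc(Cl)cc1`

Let us start with the one thing we change. On the aryl ring attached to N7, the chlorine at the para position gives way to a nitro group, and everything else in the drawing stays as it is.

Here is the chloro member, with its labels: `[CH:5]#[N+:2][CH2-:4].C/[CH:8]=[N:7]/c1ccc(Cl)cc1>>C[C@H:8]1[CH:5]=[N:2][CH2:4][N:7]1c1ccc(Cl)cc1`. The nitro member brings `C/C=N/c1ccc([N+](=O)[O-])cc1` to the same partner, `C#[N+][CH2-]`.

Now let us read the drawing. C5-C8 forms, C4-N7 forms, N2-C5 drops from a triple to a double bond, and C8-N7 drops to a single bond. The product, `C[C@H]1C=NCN1c1ccc(Cl)cc1`, carries a five-membered ring.

Where does our group stand relative to all this? It sits on the ring carbon para to the one bound to N7. That puts it on no atom that gains or loses a bond, and next to none: it is further off, across the aryl ring.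

So we have some questions for the board. How high is the barrier in each member? How do the two new bonds stand at the transition state, and how evenly do the bonds change? Where does the step end?

Let us fix our terms: energies are given in electronic energy at ωB97M-V/def2-TZVP//B3LYP-D3(BJ)/def2-SVP in the gas phase, unless something else is named, and a barrier is counted from the separated molecules. For the barrier, the calculation finds that from the chloro member to the nitro member the barrier in electronic energy above the separated molecules at ωB97M-V/def2-TZVP//B3LYP-D3(BJ)/def2-SVP in the gas phase goes down by 1.1 kcal/mol, from 4.1 kcal/mol to 3.0 kcal/mol.

Now we look at each transition state. One convention comes before we speak of charges and progress: bond orders are Wiberg bond orders in the IAO basis and charges are IAO charges, at B3LYP-D3(BJ)/def2-SVP. To begin with, the transition state is early in both members.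

The aryl ring hangs on N7. Our attention goes to C4-N7, then to C5-C8, the other new bond. How do these two stand against each other in the nitro member? In the optimised structure, at the transition state of the nitro member, C5-C8 is further along than C4-N7.

How evenly do the bonds change across the pair? Set side by side, the synchronicity at the transition state of the chloro member, 0.71, is larger than that at the transition state of the nitro member, 0.57.

What charge does C5 carry in each member? In the calculation, the charge on C5 at the transition state of the chloro member, -0.11 e, is more negative than that at the transition state of the nitro member, -0.08 e. For the bond progress and the remaining reacting atoms, the two members are about the same in the mean share of their change in bond order that the two forming bonds have made, the charge on C4, the charge on C8 and the charge on N7, all at the transition state.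

Where does the step end? As computed, the reaction energy in electronic energy between the separate, relaxed molecules of the two sides at ωB97M-V/def2-TZVP//B3LYP-D3(BJ)/def2-SVP in the gas phase for the chloro member, -67.8 kcal/mol, is higher than that for the nitro member, -69.7 kcal/mol.

Finally, we go back to the barrier: the barrier in electronic energy above the separated molecules at B3LYP-D3(BJ)/def2-SVP in the gas phase for the chloro member, 1.8 kcal/mol, is higher than that for the nitro member, 0.1 kcal/mol.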